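Two bonds have to be made in `[N-:6]=[N+:5]=[O:7].C1CC([C:4]2=[CH:9]CCCC2)C1>>C1CC([C@:4]23CCCC[C@H:9]2[O:7][N:5]=[N:6]3)C1`: O7-C9 and N6-C4. Nothing is cut outright. C9-C4 drops to a single bond, and O7-N5 drops to a single bond. N6 and N5 are joined by a double bond in the drawing on both sides.

The step drawn here, read from left to right, is a 1,3-dipolar cycloaddition of nitrous oxide to an alkene.

Partner A is `[N-:6]=[N+:5]=[O:7]`, which bears N5, N6 and O7, and partner B is `[CH:9]1=[C:4](C2CCC2)CCCC1`, which bears C4 and C9. Partner A is drawn with a positive charge on N5 and a negative charge on N6, and the product is drawn free of formal charges. N5 takes on no new partner: its neighbours remain N6 and O7.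

What stands on the reacting carbons? C4 carries a cyclobutyl group and C9 carries one hydrogen, and both belong to the cyclohexene ring. The drawing pairs the ends: O7 goes to C9 and N6 goes to C4. The product has gained a five-membered ring holding one oxygen and two nitrogens.

Does anything stand between the two ends of the path? In the calculation, along the path the bonds change in one stage.

What does the transition state look like? There the reacting atoms form a ring of five atoms, and the optimised structure has 2.11 Å for O7-C9 and 2.01 Å for N6-C4 at the transition state. Beside these stand O7-C9 at 1.44 Å at the product end of the path and N6-C4 at 1.49 Å.

How far has each bond come by then? By bond order is meant the Wiberg bond order in the IAO basis, by charge the IAO charge, at B3LYP-D3(BJ)/def2-SVP. The bond order of N6-C4 at the transition state, 0.43, is larger than that of O7-C9, 0.33. O7-C9 stands at 36% of its change in bond order at the transition state, and N6-C4 stands at 46% of its change in bond order. The two forming bonds have made 41% of their change in bond order on average. The bonds of the starting molecules stand at a bond order of 1.37 for O7-N5, a bond order of 1.41 for C9-C4 and a bond order of 2.07 for N6-N5.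

Where between reactant and product does this structure lie? Here the transition state is central.

Does charge pass between the partners, and in which direction? At this point partner A has taken up 0.22 e of charge at the transition state, and partner B has given up 0.22 e of charge at the transition state.

How high is the climb to this structure? Unless the sentence names something else, read every energy as enthalpy at ωB97X-D/def2-TZVP on geometries from B3LYP-D3(BJ)/def2-SVP in the gas phase and every barrier as measured from the complex of the two partners. The calculation arrives at a 34.9 kcal/mol barrier at ωB97X-D/def2-TZVP//B3LYP-D3(BJ)/def2-SVP in the gas phase, in enthalpy, above the complex of the two partners.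

Does a surrounding medium change the picture? For the polar case, the barrier, counted from the separated molecules, falls by 1.4 kcal/mol on the way from the gas phase into the SMD (solvation model based on density) continuum model of acetonitrile, at B3LYP-D3(BJ)/def2-SVP, in electronic energy. For the other case, the barrier, counted from the separated molecules, moves by 0.4 kcal/mol on the way from the gas phase into the SMD (solvation model based on density) continuum model of toluene, at B3LYP-D3(BJ)/def2-SVP, in electronic energy: the two values count as about the same.

Where does the step end? Once the new ring has closed, the path comes to a -4.1 kcal/mol reaction energy at ωB97X-D/def2-TZVP//B3LYP-D3(BJ)/def2-SVP in the gas phase, in enthalpy, between the minima at the two ends of the path.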